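The bonds to be made in `COC/[CH:9]=[CH:7]/[CH:4]=[CH2:6].CO/[CH:8]=[CH:1]/C#N>>COC[C@H:9]1[CH:7]=[CH:4][CH2:6][C@@H:8](OC)[C@@H:1]1C#N` are C6-C8 and C9-C1. As drawn, from left to right, this step is a Diels-Alder reaction. The drawn structures show what else has to change. In the four-carbon chain, C6-C4 drops to a single bond, C7-C9 drops to a single bond and C4-C7 rises to a double bond. In the other molecule, C8-C1 drops to a single bond. C9 carries a methoxymethyl group, C8 a methoxy group and C1 a cyano group. C6 begins as a methylene end and remains a methylene carbon in the product, `COC[C@H:9]1[CH:7]=[CH:4][CH2:6][C@@H:8](OC)[C@@H:1]1C#N`, whose six-membered ring holds stereocentres at C9, C8 and C1. The saddle point of this step is exo, with the cyano group as the reference group, and its six reacting atoms form a ring.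

How high is the barrier? One saddle point can carry several correct numbers. From which starting point is the climb counted, and with which level of theory are the same geometries evaluated? How far apart do the resulting values lie?

The setting, unless another is named: electronic energy, ωB97M-V/def2-TZVP//B3LYP-D3(BJ)/def2-SVP, the gas phase, with a barrier measured from the separated molecules. With the two molecules apart as the starting point, the calculation arrives at a barrier that comes to 23.0 kcal/mol in electronic energy above the separated molecules at ωB97M-V/def2-TZVP//B3LYP-D3(BJ)/def2-SVP in the gas phase. The two partners can also meet in a complex, a minimum at the reactant end of the path and a starting point of its own. From that minimum the saddle point stands at a barrier that comes to 27.1 kcal/mol in electronic energy above the complex of the two partners at ωB97M-V/def2-TZVP//B3LYP-D3(BJ)/def2-SVP in the gas phase. The distance between the two starting points can also be read on the level of the geometries themselves. Counted from the complex of the two partners the barrier in electronic energy at B3LYP-D3(BJ)/def2-SVP in the gas phase is 6.1 kcal/mol higher than counted from the separated molecules. The depth of the complex is no sharp number here: in a double-zeta basis close partners borrow each other's basis functions, and that lowers both the complex and the transition state by a few kcal/mol against the separated molecules.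

The second question concerns the method. The structures stay fixed: what does each level give for them? On the geometries optimised at B3LYP-D3(BJ)/def2-SVP, the saddle point's and those of the minima on both sides, the barrier in electronic energy above the separated molecules in the gas phase comes to 16.8 kcal/mol at B3LYP-D3(BJ)/def2-SVP, 28.3 kcal/mol at B3LYP/6-31G(d), 14.9 kcal/mol at PBE0-D3(BJ)/def2-SVP, 24.5 kcal/mol at ωB97X-D/def2-TZVP and 23.0 kcal/mol at ωB97M-V/def2-TZVP. Each value can also be stated as a shift against the level of the geometries. With B3LYP-D3(BJ)/def2-SVP as the reference, B3LYP/6-31G(d)//B3LYP-D3(BJ)/def2-SVP gives a barrier, counted from the separated molecules, that is 11.5 kcal/mol higher, in electronic energy in the gas phase. Likewise, with B3LYP-D3(BJ)/def2-SVP as the reference, ωB97X-D/def2-TZVP//B3LYP-D3(BJ)/def2-SVP gives a barrier, counted from the separated molecules, that is 7.7 kcal/mol higher, in electronic energy in the gas phase. For the last of the three, with B3LYP-D3(BJ)/def2-SVP as the reference, PBE0-D3(BJ)/def2-SVP//B3LYP-D3(BJ)/def2-SVP gives a barrier, counted from the separated molecules, that is 1.9 kcal/mol lower, in electronic energy in the gas phase.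

Where does the step lead once the new ring stands? The step shows a reaction energy that comes to -33.1 kcal/mol in electronic energy between the minima at the two ends of the path at ωB97M-V/def2-TZVP//B3LYP-D3(BJ)/def2-SVP in the gas phase. It also shows a reaction energy that comes to -28.2 kcal/mol in electronic energy between the minima at the two ends of the path at B3LYP-D3(BJ)/def2-SVP in the gas phase.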